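`C[C:8]#[N+:3][O-:5].C1CC[C:4](=[S:7])CC1`

A methyl group sits on C8 of the nitrile oxide `C[C:8]#[N+:3][O-:5]`. That carbon is triply bonded to N3, which carries a positive formal charge and holds O5, the atom with the negative formal charge. The partner, `C1CC[C:4](=[S:7])CC1`, is a thioketone whose carbon ring has six members. C4, the ring carbon double-bonded to the sulfur atom S7, has a ring methylene group on each side, and S7 carries no other group. The two molecules join end to end. At one end, the sulfur atom S7 attaches to the nitrile oxide carbon and the new bond C8-S7 forms. At the other end, the oxygen atom attacks the ring carbon and the new bond O5-C4 forms. In the same step, C8-N3 drops to a double bond and S7-C4 drops to a single bond. The product `C[C:8]1=[N:3][O:5][C:4]2(CCCCC2)[S:7]1` holds one new ring of five atoms. In it, N3 and O5 are neutral, C8 bears S7 beside its methyl group and its double bond to N3, and C4 bears O5 and S7 as well as its two ring methylene groups.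

Of this reaction's class 34 reactions are computed by us and summarised on a card (the numbers of one class's reactions, counted together); each is, as drawn, a 1,3-dipolar cycloaddition of a nitrile oxide to a thiocarbonyl group; these reactions all pair a nitrile oxide with a thioaldehyde whose thioformyl group stands on a saturated carbon or an aromatic ring, or a thioketone; they have 11 to 21 non-hydrogen atoms in all. Measured from the separated molecules, every barrier here is an electronic energy at ωB97M-V/def2-TZVP//B3LYP-D3(BJ)/def2-SVP in the gas phase. The barriers on the card centre on a median of 3.5 kcal/mol and, for eight of ten, stay between 1.7 kcal/mol and 5.5 kcal/mol. As an estimate for a member left out, the median of the others has a mean absolute error of 1.2 kcal/mol; for 79% of the members it lies within two kcal/mol. Left out in its turn, this reaction is given 3.6 kcal/mol. The calculation on this reaction itself puts the barrier at 3.4 kcal/mol. The range of eight in ten of the card's barriers has this one inside it. The estimate came out 0.2 kcal/mol too high, a miss smaller than the card's mean error of 1.2 kcal/mol. At the saddle point, C8-S7 measures 2.35 Å to 2.49 Å in eight of ten of the card's reactions, 2.43 Å by the card's estimate and 2.49 Å in the calculation; O5-C4 measures 2.34 Å to 2.57 Å in eight of ten of the card's reactions, 2.49 Å by the card's estimate and 2.28 Å in the calculation.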